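Let us put the two structures on the board and begin where the forecaster began. The forecaster pictured a three-atom unit of carbon, nitrogen and carbon adding across a carbon-carbon double bond in one go, and it reasoned that the outcome would be a five-membered ring holding one nitrogen. We name the pieces: partner A is `[CH2:2]=[NH+:6][CH2-:1]`, which bears C1, C2 and N6, and partner B is `[CH2:7]=[C:3](N)O`, which bears C3 and C7. In the drawing, C3-C1 forms and C7-C2 forms, and the product is `N[C:3]1(O)[CH2:7][CH2:2][NH:6][CH2:1]1`. C3 bears the amino group and the hydroxyl group, while C7 is a bare methylene end.

Now the height of the climb. The forecaster reasoned that the unsubstituted dipole would be a strong electron donor with two equivalent ends. It thought that the amino and hydroxyl groups would make the alkene electron rich as well. To the forecaster this pairing was a mismatch, so it expected a barrier above that of an electron-poor alkene. It also reasoned that the dipole would be very reactive and the ring closure strongly exothermic, so that the climb should stay within easy reach.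

Next the two new bonds. The forecaster expected them to be unequal. It thought that C7 would be the nucleophilic end of the alkene, so that its bond to C2 should be the more developed one. It reasoned that the two heteroatom groups on C3 would get in the way of C1 and would make C3 the less reactive carbon, so that the contact there should remain long.

Finally the position along the path. The forecaster argued that a strongly exothermic closure by a dipole needing little distortion should pass through an early transition state, with both contacts expected to be long still.

We turn to the calculation, geometry to begin with. The reacting atoms form a ring of five atoms at the saddle point, and the calculation gives C3-C1 at 2.33 Å and C7-C2 at 2.49 Å at the transition state. At the far end we find a C3-C1 distance of 1.55 Å at the product end of the path and a C7-C2 distance of 1.56 Å. How far have the bonds come? A word on the measures: the bond orders are of Wiberg's kind, in the IAO basis and the charges are IAO charges, at B3LYP-D3(BJ)/def2-SVP. By that count, the bond order of C3-C1 at the transition state, 0.28, and that of C7-C2, 0.27, are about the same, and the two forming bonds have made 29% of their change in bond order on average at the transition state. As for the flow of charge between the two molecules, partner A has given up 0.10 e of charge at the transition state.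

For the energies we need a convention: what follows is electronic energy at M06-2X/def2-TZVP on geometries from B3LYP-D3(BJ)/def2-SVP in the gas phase wherever nothing else is named, with each barrier counted from the complex of the two partners. The calculation gives a barrier of 15.4 kcal/mol in electronic energy above the complex of the two partners at M06-2X/def2-TZVP//B3LYP-D3(BJ)/def2-SVP in the gas phase. Across the whole step it gives a reaction energy of -58.5 kcal/mol in electronic energy between the minima at the two ends of the path at M06-2X/def2-TZVP//B3LYP-D3(BJ)/def2-SVP in the gas phase.

Now we go through the items one at a time. On the barrier: the blind forecast of 10.0 kcal/mol for the barrier in electronic energy above the complex of the two partners at M06-2X/def2-TZVP//B3LYP-D3(BJ)/def2-SVP in the gas phase came out 5.4 kcal/mol too low. On the contact at the substituted carbon: the blind forecast of 2.50 Å for C3-C1 at the transition state came out 0.17 Å too long. On the contact at the methylene end: the forecast of 2.15 Å for C7-C2 came out 0.34 Å too short. On the position of the saddle point: the blind forecast that the transition state would be early holds: the transition state is early.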